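Right, eyes on the board: `CCC[C:1]1=[CH:3][CH2:9][S:4](=O)(=O)[CH2:5]1>>CCC[C:1]([CH:3]=[CH2:9])=[CH2:5].O=[S:4]=O`. What sits on the reacting atoms? Start at C1. It carries the propyl chain, it is joined to C5 by a single bond, and it is joined to C3 by the ring's double bond. C3 carries one hydrogen, and its other neighbour is C9. C9 and C5 are both methylene carbons, and each of them is bonded to S4. And S4? It is the sulfur of a sulfone group, with two oxygens doubly bonded to it and no further substituent. Count round the ring and you pass C1, C3, C9, S4 and C5: five atoms, closed through sulfur.

Are the two methylene ends alike? As drawn, they are not: C5 is attached to the carbon with the propyl chain, and C9 is attached to the carbon with the hydrogen.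

Now look at the right-hand side of the arrow. What has left the ring? The sulfur, as `O=[S:4]=O`, with both of its oxygens still on it. What remains is an open carbon chain, `CCC[C:1]([CH:3]=[CH2:9])=[CH2:5]`. Which bonds must change to get there? Both carbon-sulfur bonds of the ring must go, so C9-S4 and C5-S4 break. That makes two bonds broken, and no connection appears between atoms that were apart. Where do the freed valences of C9 and C5 end up? The drawn product tells you: C9-C3 rises to a double bond, C1-C5 rises to a double bond, and C3-C1 drops to a single bond. The ring's one double bond has become two double bonds on either side of a single bond, and that diene still carries the propyl chain on C1.

No structure was relaxed in a solvent: each number there rests on single points at the gas-phase geometries and is set against the gas phase; energies are electronic, at B3LYP-D3(BJ)/def2-SVP, the barrier counted from the minimum at the reactant end of the path; 0.5 kcal/mol or less counts as about the same. For this loss of sulfur dioxide from the ring, the calculation arrives at a barrier of 20.1 kcal/mol in the gas phase. In the conductor-like model acetonitrile raises the barrier by 1.5 kcal/mol and toluene raises it by 0.9 kcal/mol. In SMD acetonitrile raises the barrier by 1.5 kcal/mol and toluene raises it by 0.8 kcal/mol. For each solvent the two continuum models, the conductor-like one and SMD, give barriers within 0.5 kcal/mol of each other. Charges are IAO charges. The labelled atoms are C1, C3, C9, C5 and S4 of the ring as drawn: C9-S4 and C5-S4 break, C9-C3 and C1-C5 rise to double bonds, and C3-C1 drops to a single bond. The labelled atoms bear 0.65 e less charge, whatever its sign, at the transition state than at the reactant end of the path. Take 100 steps computed alike whose labelled atoms bear over 0.10 e less charge, signs aside, at the transition state: acetonitrile in the conductor-like model lowers the barrier in 31 of them, leaves it about the same in 36 and raises it in 33; this step is among the 33 with the higher barrier; in SMD acetonitrile raises this step's barrier. This step's gas-phase barrier is better taken from ωB97M-V/def2-TZVP, which on the same geometries gives 34.8 kcal/mol.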